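In the step `[CH2:4]=[CH:9]CN(C(=O)c1ccc(Nc2nc3c(cccc3)nc2)cc1)c1[c:5]n(C(C)C)c(=O)n(c1=O)CC(N[C@@H]1[C@@H](O)OC(=O)C1)=O>>c12c(cccc2)nc(cn1)Nc1ccc(cc1)C(N1c2c(n(c(n([c:5]2[C@@H:9]([CH2:4])C1)C(C)C)=O)CC(N[C@H]1CC(=O)O[C@@H]1O)=O)=O)=O`, the radical centre C5 sits in a six-membered ring that carries two carbonyl groups. C5 is bonded to a ring nitrogen bearing an isopropyl group and to a ring carbon bearing an amide nitrogen. That amide nitrogen also carries an aroyl group and the allyl group, in which C9 is the internal alkene carbon and C4 the terminal methylene carbon. The other ring nitrogen carries a side chain with a second amide group and a hydroxylactone ring, and none of its atoms takes part in the bond changes as drawn. As drawn, the step is an attack of an aryl radical on an allyl group that makes a five-membered ring. C9-C5 forms, and the new ring holds C5, its neighbouring ring carbon, the amide nitrogen, the allylic methylene and C9. No bond breaks in the drawing. C4-C9 turns into a single bond, and in the product C4 is the radical centre, a methylene carbon on C9.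

How far apart do C9 and C5 stand at the saddle point, and what has become of C4-C9 there? The alkene bond in the reactant provides the reference, with C4-C9 at 1.33 Å at the path's start. The optimised saddle structure has a C9-C5 length of 2.26 Å at the saddle point and C4-C9 at 1.35 Å in the transition state. Ring closure gives a C9-C5 distance of 1.53 Å at the product end of the path and C4-C9 at 1.48 Å at the path's end.

Two questions remain: what is the barrier, and where does the step end? For both, counting starts at the starting minimum, in gas-phase electronic energy. Both geometries and energies are those of OrbMol v2, which is a neural network potential. The calculation yields a barrier of 3.0 kcal/mol. For the ring closure it has a reaction energy of -27.3 kcal/mol from one end of the path to the other. The path was followed from a single starting conformer. The potential imitates ωB97M-V with def2-TZVPD.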